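The forecaster could see the drawn structures, the list of bonds that change, and the level and medium of the calculation. It could see no energy, no distance and no bond order. The reactant `C[C:6](C)([N:2]=[C:7]=[NH:5])[CH3:9]` carries a tert-butyl group on N2 of a cumulated unit that runs through C7 to N5, and N5 already bears one hydrogen. The products are `C[C:6](C)=[CH2:9]` and `[NH2:5][C:7]#[N:2]`. Reading one side against the other, H9 leaves the methyl carbon C9 and arrives on N5, C6-N2 breaks, and the reacting atoms close a ring of six.

From these structures the forecaster reasoned that the whole change would be a single cyclic event with no charged intermediate. It reasoned that the barrier should depend on how readily the six atoms can be arranged and on the strength of the bonds to be cut. The forecaster thought that the two remaining methyl groups on C6 should stabilise the incipient double bond. It thought that N5 should accept the hydrogen readily through its lone pair. Against this, the forecaster argued that a methyl carbon-hydrogen bond should be strong and not acidic, and that the cumulated unit would have to bend. The forecaster concluded that the barrier should lie in the usual range for thermal eliminations of this family. For the geometry, the forecaster pictured the hydrogen roughly midway between C9 and N5, and it expected bond breaking and bond forming to be balanced. On that reasoning the transition state was expected to be central.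

The geometry comes first. At the saddle point the calculation gives 1.46 Å for N5-H9 and 1.28 Å for C9-H9 and 2.39 Å for C6-N2 at the transition state. For reference, the minima on either side show C9-H9 at 1.10 Å at the reactant end of the path and N5-H9 at 1.02 Å at the product end of the path. The stationary point has a single imaginary frequency of 819i cm-1, and within that mode N5-H9 makes up 56% of the stretching of the three forming and breaking bonds in the imaginary mode, while C6-N2 makes up 2% of the stretching of the three forming and breaking bonds in the imaginary mode.

How far has each bond changed? Here charges are IAO charges and bond orders are Wiberg bond orders in the IAO basis, at B3LYP-D3(BJ)/def2-SVP. By that count C6-N2 has covered 77% of the way to its product bond order at the transition state, and C9-H9 has covered 43% of the way to its product bond order. For the new bond to nitrogen, N5-H9 has covered 37% of the way to its product bond order. With C6-N2 ahead of N5-H9, bond breaking and bond forming are less balanced than the forecaster expected. Over the set, on average the three forming and breaking bonds stand at 53% of their change in bond order. As for the course of the reaction, the path runs in one stage, and along the path C6-N2 changes before N5-H9. The two bonds to H9 are described jointly: along the path C9-H9 and N5-H9 change together.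

The energies need a convention: the level is ωB97M-V/def2-TZVP//B3LYP-D3(BJ)/def2-SVP in the gas phase and the energies are given in electronic energy, unless something else is named; a barrier is counted from the minimum at the reactant end of the path. The calculation then gives a 48.2 kcal/mol barrier in electronic energy above the minimum at the reactant end of the path at ωB97M-V/def2-TZVP//B3LYP-D3(BJ)/def2-SVP in the gas phase. For the fragmentation as a whole it gives a reaction energy of 12.8 kcal/mol in electronic energy between the minima at the two ends of the path at ωB97M-V/def2-TZVP//B3LYP-D3(BJ)/def2-SVP in the gas phase.

The verdicts can now be taken item by item. On the height of the climb, the blind forecast of 46.0 kcal/mol for the barrier in electronic energy above the minimum at the reactant end of the path at ωB97M-V/def2-TZVP//B3LYP-D3(BJ)/def2-SVP in the gas phase came out 2.2 kcal/mol too low. On the bond that H9 makes, the blind forecast of 1.30 Å for N5-H9 at the transition state came out 0.16 Å too short. On the bond that H9 gives up, the forecast of 1.35 Å for C9-H9 came out 0.07 Å too long, which counts as a hit. On the place of the saddle point along the path, the blind forecast that the transition state would be central holds: the transition state is central.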